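Start with the drawing. The starting material, `CC(=O)O[C:1]1=[CH:6][C:9](=O)[C@H:8]1C#N`, is a four-membered ring with a ketone in it. C1 carries the acetoxy group through its oxygen and is double-bonded to C6, which holds a single hydrogen. C9 is the ketone carbon. C8 lies between C9 and C1 and bears the cyano group and one hydrogen.

Breaking C9-C8 opens the ring. C1-C8 rises to a double bond, C6-C1 drops to a single bond, and C9-C6 rises to a double bond, which leaves C9 as a ketene carbon. Both paths make these same bond changes. They part only over the arrangement at the new double bond. The E-alkene path leads to `CC(=O)O/C(C=C=O)=C/C#N`, and the Z-alkene path leads to `CC(=O)O/C(C=C=O)=C\C#N`. In the E-alkene the cyano group lies across the double bond from the acetoxy oxygen, on the same side as the ketene arm. In the Z-alkene it lies on the same side as that oxygen.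

The forecaster pictured the cyano group turning inward toward the ketene arm on the way to the E-alkene. It pictured the cyano group turning outward on the way to the Z-alkene and the small hydrogen turning inward. The forecaster reasoned that a cyano group would give an inward path at most a small electronic gain. The forecaster argued that repulsion between the inward group and the ketene arm would outweigh that gain. The forecaster mistakenly thought that the acetoxy group would add a slight penalty for whatever turned inward, though it is the group turning outward that ends up beside the acetoxy group. The forecaster expected that the Z-alkene path would have the lower barrier. It expected the gap between the two barriers to be what remained once the weak acceptor nearly cancelled that preference.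

The level is ωB97M-V/def2-TZVP//B3LYP-D3(BJ)/def2-SVP in the gas phase and the energies are given in electronic energy, unless something else is named; a barrier is counted from the minimum at the reactant end of the path. On the direction of the pair, the blind forecast that the Z-alkene path would have the lower barrier holds: the barrier in electronic energy above the minimum at the reactant end of the path at ωB97M-V/def2-TZVP//B3LYP-D3(BJ)/def2-SVP in the gas phase on the Z-alkene path, 19.6 kcal/mol, is lower than that on the E-alkene path, 22.1 kcal/mol. As to the size of the split, the blind forecast of 2.0 kcal/mol for the gap by which the Z-alkene path would lie below the other, both barriers taken in electronic energy above the minimum at the reactant end of the path at ωB97M-V/def2-TZVP//B3LYP-D3(BJ)/def2-SVP in the gas phase, came out 0.5 kcal/mol too small, which counts as a hit.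

Now walk each path up to its saddle point, beginning with the E-alkene path. By bond order is meant the Wiberg bond order in the IAO basis, at B3LYP-D3(BJ)/def2-SVP. The optimised structure has C9-C8 measuring 2.18 Å at the E-alkene transition state, and C9-C8 has made 62% of its change in bond order. The E-alkene transition state is late.

Turn to the Z-alkene path. Here the calculation arrives at C9-C8 measuring 2.14 Å at the Z-alkene transition state, and C9-C8 has made 58% of its change in bond order. The Z-alkene transition state is central.

The Z-alkene path is favoured over the E-alkene path, of the paths computed, and the barrier in electronic energy above the minimum at the reactant end of the path at ωB97M-V/def2-TZVP//B3LYP-D3(BJ)/def2-SVP in the gas phase of the Z-alkene path lies 2.5 kcal/mol below that of the E-alkene path.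

Now set the two saddle points side by side. For the breaking bond itself, C9-C8 at the E-alkene transition state, 2.18 Å, is longer than that bond at the Z-alkene transition state, 2.14 Å. In terms of progress, the share of its change in bond order that C9-C8 has made at the E-alkene transition state, 62%, and that at the Z-alkene transition state, 58%, are about the same. For the two products, the reaction energy in electronic energy between the minima at the two ends of the path at ωB97M-V/def2-TZVP//B3LYP-D3(BJ)/def2-SVP in the gas phase on the E-alkene path, -1.3 kcal/mol, and that on the Z-alkene path, -1.5 kcal/mol, are about the same.

One last pair of numbers comes from the method behind the geometries. The E-alkene path has an 18.9 kcal/mol barrier in electronic energy above the minimum at the reactant end of the path at B3LYP-D3(BJ)/def2-SVP in the gas phase on the E-alkene path. The Z-alkene path comes to a 15.5 kcal/mol barrier in electronic energy above the minimum at the reactant end of the path at B3LYP-D3(BJ)/def2-SVP in the gas phase on the Z-alkene path.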